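`CC(C)(c1ccco1)[C:1]#[CH:4].C1CO[BH:8]O1>>CC(C)(c1ccco1)/[CH:1]=[CH:4]/[B:8]1OCCO1`

`CC(C)(C(F)(F)F)[C:1]#[CH:4].C1CO[BH:8]O1>>CC(C)(C(F)(F)F)/[CH:1]=[CH:4]/[B:8]1OCCO1`

The two reactions drawn here belong to one class: read from left to right, each is a hydroboration of an alkyne by a free monomeric borane, boron and hydrogen adding to one side over four centres.

One change separates the 2-furyl member from the trifluoromethyl member: the group on the quaternary carbon of the alkyne. In the 2-furyl member it is a furan ring, joined through the ring carbon next to its oxygen; in the trifluoromethyl member it is a carbon bearing three fluorines. Everything else is shared. Each alkyne is terminal: C4 is the end carbon and carries one hydrogen, and C1 is the inner alkyne carbon. C1 is bonded to the quaternary carbon, which has no label and also holds two methyl groups. The borane is the same molecule in both reactions: B8 sits in a five-membered ring with two oxygens and two methylene carbons, and its remaining bond goes to H8. In both reactions C4-B8 forms, C1-H8 forms and B8-H8 breaks. C4-C1 is drawn triple in the alkyne and double in the product. The changed group stands on no reacting atom: it hangs on the quaternary carbon, and that carbon is the neighbour of C1. Each product is an alkenyl boronic ester. C4 bears the intact boron ring and its hydrogen, C1 bears the former H8 and the quaternary carbon, and the boron ring and the quaternary carbon are drawn trans across C4-C1.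

Either member's barrier starts from the separated molecules; all barriers here are electronic energies from one level, B3LYP-D3(BJ)/def2-SVP; one set of geometries, from the gas phase, serves both media; a gap is called only where it is larger than 1.0 kcal/mol.

The 2-furyl member comes to a barrier of 28.7 kcal/mol in the gas phase, the trifluoromethyl member to one of 31.4 kcal/mol; between the two lies a gap of 2.7 kcal/mol, the 2-furyl member being the lower.

For the 2-furyl member the barrier in a conductor-like polarizable continuum model of toluene is 28.7 kcal/mol, for the trifluoromethyl member it is 31.3 kcal/mol; the 2-furyl member's is the lower by 2.6 kcal/mol.

The change from the gas phase to the conductor-like model of toluene moves the 2-furyl member's barrier by 0.0 kcal/mol and the trifluoromethyl member's by -0.1 kcal/mol; the trifluoromethyl member's barrier less the 2-furyl member's makes a gap of +2.7 kcal/mol before the change and of +2.6 kcal/mol after, a move of 0.1 kcal/mol.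

Across 37 counted pairs of 43 reactions in this class, barriers move by 0.6 kcal/mol in the median, gaps by 0.2 kcal/mol, each taken without its sign; in eight of ten pairs the gap moves by 0.6 kcal/mol at most; 30 of the pairs have a gap that is called in the gas phase: in the conductor-like model of toluene the order is kept in 30 of these, turned round in none and too close to call in none; the count takes in this pair too.

As for a further pair of this class, the gap in the conductor-like model of toluene is estimated as the gap in the gas phase, plus or minus 0.6 kcal/mol in eight cases of ten; the barriers themselves move at least twice as far: 0.6 kcal/mol in the median against 0.2 kcal/mol; the 0.6 kcal/mol comes from the spread of the gaps' moves and says nothing of the error of the continuum model.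

This pair's gap moves by 0.1 kcal/mol, within the allowance of 0.6 kcal/mol; the pair's order holds: the 2-furyl member has the lower barrier in the gas phase and in the conductor-like model of toluene.

How often such an estimate holds was counted on some computed cases of the class; for further cases it may hold less often.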